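`CO[Si](OC)(OC)[C@@H:3]([C:5]#[CH:8])[O:6][CH:1]=[CH2:4]`

Student: In this rearrangement, where along the path does the transition state sit, and how high is it?

Start with the ring of six reacting atoms. Going round it, they are C3, C5, C8, C4, C1 and O6. In the reactant `CO[Si](OC)(OC)[C@@H:3]([C:5]#[CH:8])[O:6][CH:1]=[CH2:4]`, five of the six links of that ring are already there. C3 carries the trimethoxysilyl group, the alkyne carbon C5 and the ether oxygen O6. C5 is triply bonded to the terminal carbon C8. O6 is joined to the vinyl carbon C1, which is doubly bonded to the methylene end C4. The one link that is missing is the one between C4 and C8.

Now compare with the product `CO[Si](OC)(OC)[CH:3]=[C:5]=[CH:8][CH2:4][CH:1]=[O:6]`. C4-C8 forms, and O6-C3 breaks. The other four links of the ring stay, and each changes its order. C1-O6 rises to a double bond, which gives the aldehyde. C4-C1 drops to a single bond. C3-C5 rises to a double bond and C5-C8 is a double bond in the product as drawn, so these three carbons become an allene that keeps the silyl group on C3.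

That leaves several things open. Does the path have an intermediate? Where on it does the transition state lie? How do the two bonds C4-C8 and O6-C3 stand there? And how high is the climb?

Two conventions come before any number. For the energies, the level is B3LYP-D3(BJ)/def2-SVP in the gas phase and the energies are given in electronic energy, unless something else is named; a barrier is counted from the minimum at the reactant end of the path. For the bonding, the charges are IAO charges and the bond orders are of Wiberg's kind, in the IAO basis.

On the course of the reaction, the path runs in one stage. As for the place of the summit, the transition state lies at 42% of the stretch of the path in which the bonds change. The thing to look at in the molecule there is the pair of distances across the ring, from the methylene end to the alkyne terminus and from the oxygen to the silyl-bearing carbon: 42% into the stretch of the path in which the bonds change, the electronic energy at B3LYP-D3(BJ)/def2-SVP in the gas phase stands at 22.0 kcal/mol above the minimum at the reactant end of the path; C4-C8 is 2.40 Å long (bond order 0.24), O6-C3 is 1.85 Å long (0.50). Comparing these two bonds, at the transition state, C4-C8 is less advanced than O6-C3. Weighing all the changes, judged by how far the bond changes have come, the transition state is early.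

You also asked for the height. The path's own summit corresponds to a 22.0 kcal/mol barrier in electronic energy above the minimum at the reactant end of the path at B3LYP-D3(BJ)/def2-SVP in the gas phase. On the same geometries, the second method yields a 26.6 kcal/mol barrier in electronic energy above the minimum at the reactant end of the path at ωB97M-V/def2-TZVP//B3LYP-D3(BJ)/def2-SVP in the gas phase.

What remains is the product end of the path. Look again at the same two distances, and at where the energy stands relative to the starting minimum: 98% into the stretch of the path in which the bonds change, the electronic energy at B3LYP-D3(BJ)/def2-SVP in the gas phase stands at 13.0 kcal/mol below the minimum at the reactant end of the path; C4-C8 is 1.61 Å long (bond order 0.91), O6-C3 is 2.35 Å long (0.05).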